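In `C[n:4]1[n:2][c:3](C2CC2)[o:7][c:5]1=O>>C[N-:4][N+:2]#[C:3]C1CC1.O=[C:5]=[O:7]`, a methyl group sits on N4, a cyclopropyl group sits on C3, and C5 bears a carbonyl oxygen. N2 stands between N4 and C3, and O7 stands between C3 and C5.

As drawn, from left to right, this step is a loss of carbon dioxide from a 1,3,4-oxadiazol-2(3H)-one to a nitrile imine.

What is each molecule on the two sides? The reactant, `C[n:4]1[n:2][c:3](C2CC2)[o:7][c:5]1=O`, is one neutral five-membered ring. The product side holds two separate neutral molecules. The first, `C[N-:4][N+:2]#[C:3]C1CC1`, is an open chain with a formal negative charge on N4 and a formal positive charge on N2. The second, `O=[C:5]=[O:7]`, is carbon dioxide, made up of C5, O7 and the carbonyl oxygen of the reactant.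

Which bonds are gone? C3-O7 breaks, and N4-C5 breaks. The ring is open at two places, and the atoms of the reactant are shared out between the two products: N2, N4 and C3 stay in the chain, while C5 and O7 leave in carbon dioxide.

Which bonds are new on the product side? Between atoms that were apart in the reactant, none forms. The new bonds are of a different kind, between neighbours: C3-N2 rises to a triple bond, and C5-O7 rises to a double bond.

The geometries come from B3LYP-D3(BJ)/def2-SVP and stay the same at both levels; the comparison is of electronic energies in the gas phase; by reaction energy is meant the difference between the separate, relaxed molecules of the two sides.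

For this step the calculation gives a reaction energy of 49.7 kcal/mol at B3LYP-D3(BJ)/def2-SVP and of 53.4 kcal/mol at ωB97M-V/def2-TZVP: a shift of +3.7 kcal/mol.

Within the class, over 111 counted steps, shifts run from +3.3 kcal/mol to +4.9 kcal/mol in eight cases of ten, with a median of +4.0 kcal/mol; among those counted, this step lies inside that span.

For a further step of this class, the reaction energy at ωB97M-V/def2-TZVP is estimated as the one at B3LYP-D3(BJ)/def2-SVP plus 4.0 kcal/mol, give or take 0.9 kcal/mol, that span's farthest reach from its median; the margin is on the shift between the two levels alone, not on how accurate either level is.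

For this step the rule yields 49.7 kcal/mol plus 4.0 kcal/mol, that is 53.7 kcal/mol; at ωB97M-V/def2-TZVP the calculation gives 53.4 kcal/mol; the difference, 0.3 kcal/mol, is inside the margin.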